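The reactant is `[H]/N=[C:4](\C)[C:1](=C)/[C:6](N)=[N:3]/C`. C1 sits at a branching point: it carries a methylene group through a double bond, the carbon C4 through a single bond, and the carbon C6 through another single bond. C4 bears a methyl group and a doubly bonded nitrogen that has one hydrogen. C6 bears an amino group and is doubly bonded to N3, which carries a methyl group.

What has to happen to reach the product `[H]/N=[C:4](\C)[N:3](C)[C:6](N)=[C:1]=C`? C4-N3 forms and C1-C4 breaks. C6-C1 rises to a double bond and C6-N3 drops to a single bond. C1 then holds two double bonds, one to the methylene carbon and one to C6. The four reacting atoms C4, C1, C6 and N3 make up a ring of four atoms at the transition state.

What would one expect from the structures alone? The forecaster pictured C4 sliding from C1 to N3 with its own imine pi system bridging the two ends, so it expected no intermediate and a single transition state. The forecaster reasoned that the four-membered arrangement and the exchange of a conjugated framework for cumulated double bonds should both cost energy, and it guessed the barrier on those grounds. The forecaster thought that the cumulated product should lie above the reactant, so the transition state should come late. The forecaster argued that the loosening of C1-C4 should run slightly ahead of the new bond to N3, since it thought that this loosening frees the orbital that draws C4 across, while the methyl group on N3 should delay the new bond.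

Two conventions are needed before the path is followed. For the energies, unless something else is named, an energy here is an electronic energy at B3LYP-D3(BJ)/def2-SVP in the gas phase, and a barrier is counted from the minimum at the reactant end of the path. For the bonds, charges are IAO charges and bond orders are Wiberg bond orders in the IAO basis.

Where do C4, N3 and C1 stand on the way to the top? The calculation gives a point on the climb: at 25% of the stretch of the path in which the bonds change the electronic energy at B3LYP-D3(BJ)/def2-SVP in the gas phase is 46.1 kcal/mol above the minimum at the reactant end of the path, with C4-N3 at 1.77 Å (bond order 0.44), C1-C4 at 1.62 Å (0.86).

How high is the top? The calculation gives a barrier of 53.8 kcal/mol in electronic energy above the minimum at the reactant end of the path at B3LYP-D3(BJ)/def2-SVP in the gas phase. On the same geometries it gives a barrier of 56.2 kcal/mol in electronic energy above the minimum at the reactant end of the path at ωB97M-V/def2-TZVP//B3LYP-D3(BJ)/def2-SVP in the gas phase. On the height: the blind forecast of 37.0 kcal/mol for the barrier in electronic energy above the minimum at the reactant end of the path at B3LYP-D3(BJ)/def2-SVP in the gas phase came out 16.8 kcal/mol too low.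

Where on the path does the top lie? According to the calculation, the transition state lies at 39% of the stretch of the path in which the bonds change. On the position: the blind forecast that the transition state would be late does not hold: judged by how far the bond changes have come, the transition state is central.

How do the two bonds to C4 compare at the top? In the calculation, C4-N3 is further along than C1-C4 at the transition state. Over the path as a whole, C4-N3 reaches half of its change at 29% of the stretch of the path in which the bonds change, and C1-C4 reaches half of its change at 42% of that stretch. On the sequence: the blind forecast that C1-C4 would change before C4-N3 along the path has the numbers leaning against it: they put C4-N3 ahead, though not by enough on every measure for a firm call.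

Does anything interrupt the way across? On the shape of the path: the forecast that the path would run in one stage holds: the path has a single stage.

What remains is the product end, where the thing to look at is the distance between C1 and C4 and the energy that is left: at 100% of the stretch of the path in which the bonds change the electronic energy at B3LYP-D3(BJ)/def2-SVP in the gas phase is 25.0 kcal/mol above the minimum at the reactant end of the path, with C4-N3 at 1.43 Å (bond order 1.01), C1-C4 at 2.74 Å (0.01).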